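Right, I start from what is drawn: `C/[CH:8]=[N+:5](/C)[O-:4].CS(=O)(=O)/[N:7]=[CH:6]/C>>CS(=O)(=O)[N:7]1[O:4][N:5](C)[C@H:8](C)[C@H:6]1C`. On the left, C8 carries a methyl group and a hydrogen and is double-bonded to N5. N5 carries its own methyl group and O4. N5 bears the formal plus charge, and O4 bears the formal minus charge. In the other molecule, C6 carries a methyl group and a hydrogen and is double-bonded to N7. N7 carries the methylsulfonyl group. The product on the right is a five-membered ring. The ring runs through N7, O4, N5, C8 and C6. So two bonds form, C8-C6 and O4-N7. C8-N5 drops to a single bond. C6-N7 drops to a single bond.

The step drawn here, read from left to right, is a 1,3-dipolar cycloaddition of a nitrone to an imine. This way round is computed here as a rival to the other one; whether partners of these two kinds take it in an experiment is not said here.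

The saddle point on this path has the exo shape. Now my questions. How high does that saddle point stand? Is there one number for it, or several? If I keep the geometries and change the level, how far does the number move? And where does the step end up once the ring is closed?

Before I quote any energy, I fix the ground: unless something else is named, an energy here is an electronic energy at ωB97M-V/def2-TZVP on geometries from B3LYP-D3(BJ)/def2-SVP in the gas phase, and a barrier is counted from the separated molecules. With that in place, the climb comes out as a 19.3 kcal/mol barrier in electronic energy above the separated molecules at ωB97M-V/def2-TZVP//B3LYP-D3(BJ)/def2-SVP in the gas phase.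

That is one number for this saddle point. I now hold the structures still and change only the way their energy is evaluated. On the geometries optimised at B3LYP-D3(BJ)/def2-SVP, the saddle point's and those of the minima on both sides, the barrier in electronic energy above the separated molecules in the gas phase comes to 10.7 kcal/mol at B3LYP-D3(BJ)/def2-SVP, 21.8 kcal/mol at B3LYP/6-31G(d), 11.9 kcal/mol at B3LYP-D3(BJ)/6-31G(d), 18.9 kcal/mol at B3LYP-D3(BJ)/def2-TZVP and 19.3 kcal/mol at ωB97M-V/def2-TZVP.

Three shifts are left for me to read, each against the level the geometries came from. For this saddle point, in electronic energy in the gas phase, the change from B3LYP-D3(BJ)/def2-SVP to B3LYP/6-31G(d)//B3LYP-D3(BJ)/def2-SVP raises the barrier, counted from the separated molecules, by 11.1 kcal/mol. For the same saddle point, in electronic energy in the gas phase, the change from B3LYP-D3(BJ)/def2-SVP to B3LYP-D3(BJ)/6-31G(d)//B3LYP-D3(BJ)/def2-SVP raises the barrier, counted from the separated molecules, by 1.2 kcal/mol. And for this saddle point once again, in electronic energy in the gas phase, the change from B3LYP-D3(BJ)/def2-SVP to B3LYP-D3(BJ)/def2-TZVP//B3LYP-D3(BJ)/def2-SVP raises the barrier, counted from the separated molecules, by 8.2 kcal/mol.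

Now the end of the path, with the ring closed. The step shows a reaction energy in electronic energy between the minima at the two ends of the path at B3LYP-D3(BJ)/def2-SVP in the gas phase that comes to 18.9 kcal/mol. It has a reaction energy in electronic energy between the minima at the two ends of the path at ωB97M-V/def2-TZVP//B3LYP-D3(BJ)/def2-SVP in the gas phase that comes to 13.6 kcal/mol.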